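My structure comes before anything else: `Cc1ccc(-n2nc[c:9]3c2ncn[c:8]3[N:1]2[CH2:5][C@H:3]([C:2](F)(F)F)[CH2:6][CH2:4][CH2:7]2)c(C)c1`

I start at the far end. A dimethylphenyl group sits on a pyrazole nitrogen. I walk inward through the fused pyrazole and pyrimidine rings. I pass C9 at the ring fusion and step to C8, its neighbour. C8 carries N1. N1 opens a saturated ring, and I trace it: N1-C5-C3-C6-C4-C7, then back to N1. C3 holds the trifluoromethyl group C2. That ring is my moving part. The motion is a piperidine ring passing out of its chair. I note where my numbers come from. The origin of both energies and geometries is the neural network potential OrbMol v2.

The forecaster began from the usual cost of taking a saturated ring out of its chair, through a half-chair-like region with eclipsed bonds and into a flexible twist form that kept some torsional strain and flagpole-type contacts. The forecaster then judged N1 nearly planar, its lone pair delocalised through C8 into the electron-poor pyrimidine, and took this to soften the torsions about N1 and trim both the barrier and the twist penalty a little against the all-carbon ring. The forecaster saw the fused bicycle pressing on C5 and C7, and reckoned that relief from twisting and lost conjugation roughly cancelled. The forecaster also thought a suitable twist form could hold the trifluoromethyl group C2 pseudo-equatorial at a small cost in gauche contacts. The forecaster counted the remote dimethylphenyl group as a spectator. The forecaster therefore put the barrier a little under that of the parent carbocycle and set the twist form clearly above the chair.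

Now I turn to the calculation. A chair lies at the start and a twist-boat at the end. The chair is the one in which C2 on C3 is equatorial. I follow the ring. In the chair the ring's puckering amplitude is 0.56 Å, at the transition state 0.61 Å, in the twist-boat 0.76 Å. I check N1 next. The sum of the three bond angles at N1 is about 360° in the chair, 360° in the transition state and about 360° in the twist-boat. The tilt about C8-N1, counted from flat, measures about 10° at the saddle point. The potential was fitted to ωB97M-V in def2-TZVPD. Now I read the energies. The zero is the starting minimum, with gas-phase electronic energy. The path takes a climb of 4.8 kcal/mol to the saddle point. The path was followed from a single starting conformer. The forecast of 9.5 kcal/mol for the barrier lay 4.7 kcal/mol too high. I also note a barrier of 2.5 kcal/mol for the way back. The second minimum sits 2.3 kcal/mol above the first. The guess for the end minus the start, 4.6 kcal/mol, ended up 2.3 kcal/mol too high. I stop at this step. The step ends short of the opposite chair, which was not computed.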